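How far along its path does the saddle point of this step lie, `C[N:9]([C:4](C1OCCO1)=[O:3])[Si:7](C)(C)C>>C/[N:9]=[C:4](\C1OCCO1)[O:3][Si:7](C)(C)C`, and how does that compare with other steps of its kind?

Start with the bonds that have to be made and broken. Si7-O3 forms and Si7-N9 breaks. As drawn, from left to right, this step is a 1,3-shift of a silyl group from nitrogen to oxygen.

Now read the reactant, `C[N:9]([C:4](=[O:3])C1OCCO1)[Si:7](C)(C)C`, atom by atom. It is an amide whose nitrogen, N9, carries three groups: a methyl group, the trimethylsilyl group through Si7, and the carbonyl carbon C4. C4 is double-bonded to O3 and single-bonded to N9, and its remaining neighbour is a carbon of a dioxolane ring. The ring has five members, three carbons and two oxygens. Its carbon bound to C4 stands between the two ring oxygens. None of the ring's bonds is among those that change. Si7 bears three methyl groups, and they stay on it throughout.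

Next read the product, `C/[N:9]=[C:4](/[O:3][Si:7](C)(C)C)C1OCCO1`, where the same atoms are joined differently. Si7 is now bound to O3, and Si7-N9 is lost. N9-C4 rises to a double bond, and C4-O3 drops to a single bond. O3 had one neighbour, C4, and now has two, C4 and Si7. N9 had three neighbours and now has two, the methyl carbon and C4.

It helps to see the reacting atoms as a short chain. O3, C4 and N9 form a chain of three atoms, and they stay joined in that order on both sides of the arrow. Si7 starts on one end of this chain, at N9, and finishes on the other end, at O3.

Here is what each reacting atom bears as drawn. N9 bears the methyl group, C4 bears the dioxolane ring, Si7 bears its three methyl groups, and O3 bears nothing beyond C4 and Si7. Neither structure as drawn carries a formal charge.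

Counted from the minimum at the reactant end of the path, the energies are electronic, at B3LYP-D3(BJ)/def2-SVP in the gas phase; how far a bond has come is measured by the share made of its change in Wiberg bond order from end to end of the path. The barrier comes to 18.7 kcal/mol, the reaction energy to +4.5 kcal/mol. The saddle point has Si7-O3 at 2.00 Å (bond order 0.40) and Si7-N9 at 2.06 Å (bond order 0.44). On the mean the two forming and breaking bonds have come 49% of their way at the saddle point; the 46 steps of its class computed alike show a median of 51%, eight of ten between 48% and 55%: this step lies at the lower edge of that span. Halved at the median of their reaction energies, +9.2 kcal/mol, these steps show a median of 49% at the saddle points of the less uphill half and of 53% in the other half: in this class the bonds have come less far at the saddle points of the less uphill steps; this step is of the less uphill half. From class to class: of the 87 classes computed alike, the third whose median reaction energies are the most downhill (-107.9 kcal/mol to -31.5 kcal/mol) has its classes' saddle points at a median of 27%, the middle third 39%, the third at the uphill end (-9.5 kcal/mol to +39.7 kcal/mol) 51%; this step's class, at +9.2 kcal/mol, is of the last third; for related steps textbooks know this direction, the more downhill the earlier the saddle point, as the Hammond postulate.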